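Start with what you can read off the drawing, `COB(OC)[C@@H:2]1[O:7][O:1][O:3][C@H:9]1C>>C/[CH:9]=[O+:3]\[O-:1].COB(OC)[CH:2]=[O:7]`: C2 carries a boron atom with two methoxy groups, and C9 carries a methyl group. As drawn, from left to right, this step is a cycloreversion of a primary ozonide to a carbonyl oxide and a carbonyl compound. What is the molecule on the left? It is a five-membered ring of two carbons and three oxygens, with the three oxygens in an unbroken chain. Read it round from C2 and you meet O7, O1, O3 and C9, and C9 is bonded back to C2. Each of the two ring carbons also bears one hydrogen. Which bonds are gone on the right? C9-C2 breaks, and O1-O7 breaks. And what is new? C9-O3 rises to a double bond, and O7-C2 rises to a double bond. Where does each atom stand on the right? The carbonyl oxide holds C9 with its methyl group and hydrogen, then O3 with a formal positive charge, then O1 as the end atom with a formal negative charge. The carbonyl compound holds C2 and O7, and the boron with its two methoxy groups stands on C2 beside one hydrogen. Each reaction energy is taken between the separate, relaxed molecules of the two sides; one set of geometries, optimised at B3LYP-D3(BJ)/def2-SVP, serves both levels; the comparison is of electronic energies in the gas phase. For this step the calculation gives a reaction energy of 6.6 kcal/mol at M06-2X/def2-TZVP and of 7.4 kcal/mol at ωB97M-V/def2-TZVP; the shift is +0.8 kcal/mol. Over 31 counted steps of this class, the median shift is +0.8 kcal/mol and eight of ten fall between +0.4 kcal/mol and +1.1 kcal/mol; this step is among those counted and lies inside that span. On a further step of the class, the estimate of the reaction energy at ωB97M-V/def2-TZVP is the value at M06-2X/def2-TZVP plus 0.8 kcal/mol; 0.4 kcal/mol is the margin (how far that span reaches from its median); it is the shift's spread that the margin measures: how near either level comes to the true value is another matter. On this step 6.6 kcal/mol plus 0.8 kcal/mol gives 7.4 kcal/mol, which is the value computed at ωB97M-V/def2-TZVP to the tenth.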